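I start with what is drawn. The first partner is `C[NH:6][CH:9]=O`. N6 carries a methyl group and one hydrogen. C9 is the formyl carbon, with its oxygen and one hydrogen. The second partner is `N/[CH:5]=[N:1]\O`. C5 bears an amino group and a hydrogen and is double-bonded to N1. N1 bears a hydroxyl group. The product is `C[NH:6][N:1](O)[CH:5](N)[CH:9]=O`.

Now the bond list. C9-C5 forms. N6-N1 forms. N6-C9 breaks. C5-N1 drops to a single bond. So the double bond of the second partner slots itself into the amide bond of the other. The reacting atoms C9, C5, N1 and N6 make a ring of four atoms at the transition state.

What would I think from the structures alone? The forecaster reasoned that N6 and N1 are both rich in lone pairs. It reasoned that C9 and C5 are both poor in electrons. The forecaster concluded that no new bond would pair a good pusher with a good taker, so the barrier should be very high. On timing, the forecaster pictured a staggered motion. It expected C9 to be caught by C5 with a push from the amino lone pair (a mistaken premise, since that push makes N1 nucleophilic, not C5), so the carbon-carbon bond would change ahead of the nitrogen-nitrogen bond. The forecaster thought that N6 could swing onto N1 only once C9 had largely let go. It expected the nitrogen-nitrogen bond to close in a second phase beyond the saddle. That would mean two stages through one saddle, and a late transition state.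

Now I walk the path. Two conventions come with me. For energies: unless something else is named, an energy here is an electronic energy at B3LYP-D3(BJ)/def2-SVP in the gas phase, and a barrier is counted from the complex of the two partners. For bonds: bond orders are Wiberg bond orders in the IAO basis.

I stop near the reactant end and look at the three bonds of the ring that form or break. In the calculation, 26% into the stretch of the path in which the bonds change, the electronic energy at B3LYP-D3(BJ)/def2-SVP in the gas phase stands at 66.6 kcal/mol above the complex of the two partners; C9-C5 is 2.04 Å long (bond order 0.21), N6-N1 is 2.29 Å long (0.04), N6-C9 is 1.46 Å long (0.96).

How high is the top? The computed path passes over a barrier of 90.2 kcal/mol in electronic energy above the complex of the two partners at B3LYP-D3(BJ)/def2-SVP in the gas phase. A second level on the same geometry gives a barrier of 93.3 kcal/mol in electronic energy above the complex of the two partners at ωB97M-V/def2-TZVP//B3LYP-D3(BJ)/def2-SVP in the gas phase. On the height: the blind forecast of 52.0 kcal/mol for the barrier in electronic energy above the complex of the two partners at B3LYP-D3(BJ)/def2-SVP in the gas phase was 38.2 kcal/mol too low.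

Where does the top lie? The calculation finds that the transition state lies at 51% of the stretch of the path in which the bonds change. The blind forecast that the transition state would be late does not hold: judged by how far the bond changes have come, the transition state is central.

Next I go to the product end. I look at the same three bonds again. There, 99% into the stretch of the path in which the bonds change, the electronic energy at B3LYP-D3(BJ)/def2-SVP in the gas phase stands at 56.3 kcal/mol above the complex of the two partners; C9-C5 is 1.55 Å long (bond order 0.92), N6-N1 is 1.47 Å long (0.96), N6-C9 is 2.14 Å long (0.20).

Do the bonds change one after the other? For the new carbon-carbon bond and the old amide bond, along the path N6-C9 lags behind C9-C5. As for the two new bonds, the blind forecast that C9-C5 would change before N6-N1 along the path has the numbers leaning its way: they put C9-C5 ahead near the reactant end, though not by enough on every measure for a firm call. Concerning the shape of the path, the forecast that the path would run in two stages does not hold: the path has a single stage.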